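`Fc1cc(F)cc(/[CH:4]=[CH:7]/[O:6][CH2:9][CH:3]=[CH2:5])c1`

Look at the ring of atoms in which the bonds change: C4, C7, O6, C9, C3 and C5. In the starting ether `Fc1cc(F)cc(/[CH:4]=[CH:7]/[O:6][CH2:9][CH:3]=[CH2:5])c1` five links of that chain are already there, running from C4 through C7, O6, C9 and C3 out to C5. What is missing to close the circle? Only the link between the two ends. At the saddle point the reacting atoms form a ring of six atoms, and its shape is a chair.

Now follow the bonds round, as you can read them off the drawn structures. C4-C5 forms. O6-C9 breaks. C7-O6 rises to a double bond, which turns the oxygen into that of an aldehyde. C9-C3 rises to a double bond. C4-C7 drops to a single bond, and C3-C5 drops to a single bond. You end with `Fc1cc(F)cc([C@@H:4]([CH2:5][CH:3]=[CH2:9])[CH:7]=[O:6])c1`, where C4 carries the difluorophenyl ring, the aldehyde group and the allyl chain.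

That much you can do with a pencil. How high is the saddle point above the ether? And how does the answer depend on the level that you ask? Before any energy, you need the convention: the level is B3LYP-D3(BJ)/def2-SVP in the gas phase and the energies are given in electronic energy, unless something else is named; a barrier is counted from the reactant at its lowest located minimum. The saddle point and the minima on both sides of it were optimised at that level, and every other level you will hear is a single point on those structures.

Start with the level of the geometries, where the calculation finds a barrier in electronic energy above the reactant at its lowest located minimum at B3LYP-D3(BJ)/def2-SVP in the gas phase that comes to 27.1 kcal/mol. Next, for the same step, comes a barrier in electronic energy above the reactant at its lowest located minimum at B3LYP/6-31G(d)//B3LYP-D3(BJ)/def2-SVP in the gas phase that comes to 28.5 kcal/mol. With the third level you get a barrier in electronic energy above the reactant at its lowest located minimum at B3LYP-D3(BJ)/def2-TZVP//B3LYP-D3(BJ)/def2-SVP in the gas phase that comes to 25.0 kcal/mol. The fourth level yields a barrier in electronic energy above the reactant at its lowest located minimum at M06-2X/6-31G(d)//B3LYP-D3(BJ)/def2-SVP in the gas phase that comes to 32.8 kcal/mol.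

What about the energy of the whole step? Here the computed values are a -12.5 kcal/mol reaction energy in electronic energy between the separate, relaxed molecules of the two sides at B3LYP-D3(BJ)/def2-SVP in the gas phase and a -10.5 kcal/mol reaction energy in electronic energy between the separate, relaxed molecules of the two sides at B3LYP/6-31G(d)//B3LYP-D3(BJ)/def2-SVP in the gas phase. The other two levels give a -12.7 kcal/mol reaction energy in electronic energy between the separate, relaxed molecules of the two sides at B3LYP-D3(BJ)/def2-TZVP//B3LYP-D3(BJ)/def2-SVP in the gas phase and a -12.9 kcal/mol reaction energy in electronic energy between the separate, relaxed molecules of the two sides at M06-2X/6-31G(d)//B3LYP-D3(BJ)/def2-SVP in the gas phase.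

Now the shifts of the barrier, in the same order of levels. Set against B3LYP-D3(BJ)/def2-SVP, B3LYP/6-31G(d)//B3LYP-D3(BJ)/def2-SVP raises the barrier, counted from the reactant at its lowest located minimum, by 1.5 kcal/mol, both in electronic energy in the gas phase. Set against B3LYP-D3(BJ)/def2-SVP, B3LYP-D3(BJ)/def2-TZVP//B3LYP-D3(BJ)/def2-SVP lowers the barrier, counted from the reactant at its lowest located minimum, by 2.1 kcal/mol, both in electronic energy in the gas phase. Set against B3LYP-D3(BJ)/def2-SVP, M06-2X/6-31G(d)//B3LYP-D3(BJ)/def2-SVP raises the barrier, counted from the reactant at its lowest located minimum, by 5.7 kcal/mol, both in electronic energy in the gas phase.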